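Let us stand at the reactant end of the path and simply read what is drawn. The reactant is `[H]/[O+:7]=[C-:1]/[CH:9]1C(=O)O[C:6]1(C)C`. It holds a ring of four atoms: C9, a carbonyl carbon, the ring oxygen and C6, and C6 carries two methyl groups. Outside the ring, C9 bears C1, which is drawn with a negative formal charge and is doubly bonded to O7; O7 is drawn with a positive formal charge and carries a hydrogen.

Now the product, `C[C:6]1(C)OC(=O)[CH:9]=[C:1]1[OH:7]`. Here the ring has five atoms, and C1 has become one of them, placed between C6 and C9. O7 is now a hydroxyl oxygen on C1.

We go through the bonds one by one. C6-C1 forms. C6-C9 breaks. C1-O7 drops to a single bond. C1-C9 rises to a double bond. So C6 leaves one carbon and ends on its neighbour, and the three reacting atoms C6, C9 and C1 make up a ring of three atoms at the transition state.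

What do we want to learn on the way across? Where on the path does the transition state lie? How high is the climb to it? Where does each of the two bonds at C6 stand at the points we stop at? Does the path run through in one go, or does it pause somewhere?

Two conventions go on the board. For the bonds, by bond order is meant the Wiberg bond order in the IAO basis. For the heights, energies are given in electronic energy at B3LYP-D3(BJ)/def2-SVP in the gas phase, unless something else is named, and a barrier is counted from the minimum at the reactant end of the path.

On the course of the path as a whole, the path runs in one stage.

We make our opening stop on the reactant side of the top, and we look at the two distances from C6 and the energy: at 24% of the stretch of the path in which the bonds change the electronic energy at B3LYP-D3(BJ)/def2-SVP in the gas phase is 17.9 kcal/mol above the minimum at the reactant end of the path, with C6-C1 at 2.25 Å (bond order 0.13), C6-C9 at 1.74 Å (0.77).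

Next we look for the top itself. The calculation finds that the transition state comes at 44% of the stretch of the path in which the bonds change, and judged by how far the bond changes have come, the transition state is early. For the height of that point the calculation gives a barrier of 26.5 kcal/mol in electronic energy above the minimum at the reactant end of the path at B3LYP-D3(BJ)/def2-SVP in the gas phase. On the same geometries it gives a barrier of 27.6 kcal/mol in electronic energy above the minimum at the reactant end of the path at ωB97M-V/def2-TZVP//B3LYP-D3(BJ)/def2-SVP in the gas phase.

How do the two bonds at C6 share the journey? For the breaking bond, C6-C9 reaches half of its change at 46% of the stretch of the path in which the bonds change. For the forming bond, C6-C1 reaches half of its change at 58% of that stretch.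

The remaining stop lies on the product side of the top. There we look again at C6 and its two carbon partners, and at the energy: at 77% of the stretch of the path in which the bonds change the electronic energy at B3LYP-D3(BJ)/def2-SVP in the gas phase is -3.0 kcal/mol above the minimum at the reactant end of the path, with C6-C1 at 1.89 Å (bond order 0.72), C6-C9 at 2.21 Å (0.09).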